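The problem as it is set: for the step `[H]/N=[C:6](/C)[N:1](C)[N:2](C)[NH2:7]>>C/[N:1]=[N:2]/C.[H]/N=[C:6](/C)[NH2:7]`, how high is the barrier, and what is the reaction energy? The convention is this: unless something else is named, an energy here is an electronic energy at B3LYP-D3/TZVP in the gas phase, and a barrier is counted from the reactant as the data set optimised it on its own. The saddle point and the energies, at B3LYP-D3/TZVP, come from the RGD1 data set, which assigned the saddle point to this reaction with a trained classifier and reports no path followed from it at a DFT level; ours, on the data set's geometries, are the bond orders and charges, at B3LYP-D3(BJ)/def2-SVP.

Which bonds change? The reactant `[H]/N=[C:6](/C)[N:1](C)[N:2](C)[NH2:7]` is a chain of three nitrogens. N1 bears a methyl group and the amidine carbon C6, N2 bears a methyl group, and N7 is the amino group at the other terminus. In the products, `C/[N:1]=[N:2]/C` and `[H]/N=[C:6](/C)[NH2:7]`, the carbon C6 is bonded to N7. So C6-N7 forms, N1-C6 breaks, N2-N7 breaks, and N1-N2 rises to a double bond.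

What kind of transition state is this? C6, N1, N2 and N7 are joined one to the next in the reactant, and the new bond closes them into a ring of four atoms.

How high should the barrier be? The forecaster reasoned that the imine-type carbon C6 would accept the lone pair of N7 readily. It reasoned that N2 would depart as part of a nitrogen-nitrogen double bond, which it judged to be a strong pull toward the products. Against this, the forecaster thought that a ring of four atoms would give poor orbital overlap for a simultaneous bond switch. The forecaster concluded that the well-matched pair of N7 and C6 should keep the barrier under that of a thermal four-centre shift in a hydrocarbon.

The calculation gives a 67.6 kcal/mol barrier in electronic energy at B3LYP-D3/TZVP in the gas phase (above the reactant as the data set optimised it on its own). On the barrier: the blind forecast of 32.0 kcal/mol for the barrier in electronic energy at B3LYP-D3/TZVP in the gas phase (above the reactant as the data set optimised it on its own) came out 35.6 kcal/mol too low.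

How stretched are the breaking bonds at the saddle point? The forecaster expected N1-C6 to be quite stretched, since it thought that the carbon would have to pyramidalise in part and open toward N7. The forecaster expected N2-N7 to be stretched less, because it judged nitrogen-nitrogen single bonds to be weak and pictured the azo double bond forming as that bond lengthens.

The calculation gives lengths of 1.61 Å for C6-N7 and 2.06 Å for N1-C6 and 1.61 Å for N2-N7 at the transition state. On the carbon-nitrogen bond: the forecast of 2.00 Å for N1-C6 came out 0.06 Å too short, which counts as a hit. On the nitrogen-nitrogen bond: the forecast of 1.85 Å for N2-N7 came out 0.24 Å too long.

How far has each bond come? One definition is needed here: by bond order is meant the Wiberg bond order in the IAO basis, by charge the IAO charge, at B3LYP-D3(BJ)/def2-SVP on the data set's geometries. At the amidine carbon, C6-N7 has made 64% of its change in bond order at the transition state, and N1-C6 has made 65% of its change in bond order. For the third bond, N2-N7 has made 25% of its change in bond order. The bond orders say the same, because the bond order of N2-N7 at the transition state, 0.78, is larger than that of N1-C6, 0.35. The bond between the two methyl-bearing nitrogens appears as N1-N2 with a bond order of 1.11 at the transition state. Over the whole ring, the three forming and breaking bonds have made 51% of their change in bond order on average, and the calculation gives a synchronicity of 0.74 at the transition state.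

Where does the charge sit in the ring? The calculation puts -0.42 e on N1 at the transition state and 0.29 e on C6.

What is the energy of the product side? For the two products the calculation gives a reaction energy in electronic energy at B3LYP-D3/TZVP in the gas phase (between the molecules of the two sides, each as the data set optimised it on its own) that comes to -14.2 kcal/mol. The way back has a reverse barrier in electronic energy at B3LYP-D3/TZVP in the gas phase (above the separate products, each as the data set optimised it on its own) that comes to 81.8 kcal/mol.

The answer: a barrier of 67.6 kcal/mol in electronic energy at B3LYP-D3/TZVP in the gas phase (above the reactant as the data set optimised it on its own); a reaction energy of -14.2 kcal/mol in electronic energy at B3LYP-D3/TZVP in the gas phase (between the molecules of the two sides, each as the data set optimised it on its own).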